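What the forecaster could see in this case was limited: the drawn structures, the bonds that change, the level and the medium. It saw no number of the calculation, so nothing about the saddle point itself was open to it. The step as drawn is `C[C:4](C)=[S+:9][O-:5].C[C:1]#[C:3]C1OCCO1>>C[C:4]1(C)[S:9][O:5][C:3](C2OCCO2)=[C:1]1C`. As drawn, from left to right, this step is a 1,3-dipolar cycloaddition of a sulfine (a thiocarbonyl oxide) to an alkyne. Partner A is `C[C:4](C)=[S+:9][O-:5]`, which bears C4, O5 and S9, and partner B is `C[C:1]#[C:3]C1OCCO1`, which bears C1 and C3.

The structures fix the connectivity. In partner A, C4 bears two methyl groups and is double-bonded to S9, which carries a formal positive charge and bears O5 with a formal negative charge. In partner B, C1 bears a methyl group, C3 bears a five-membered ring containing two oxygens, and a triple bond joins C1 and C3. Two bonds must form, C4-C1 and O5-C3, and a five-membered ring of C4, S9, O5, C3 and C1 closes. C4-S9 drops to a single bond, and the product as drawn has a double bond between C1 and C3.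

The forecaster reasoned that the triple bond would have to bend from linearity and that the closing ring would carry an enforced double bond. It reasoned that an alkyne would be a poorer partner than an alkene on those counts. The forecaster judged a sulfine to be a moderately reactive partner, and it expected these points to set the height of the barrier above the complex. The forecaster reasoned that the two methyl groups on C4 would keep C4-C1 stretched at the transition state. It thought that the small oxygen end would close on C3 more readily, and it expected C4-C1 to be clearly the longer of the two distances. The forecaster reasoned that two strong bonds would be formed in a step releasing considerable energy. It concluded that the transition state would be central.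

The saddle point located by the calculation carries a single imaginary frequency of 417i cm-1, and the path runs in one stage. The new carbon-carbon contact in the optimised structure is C4-C1 at 2.31 Å at the transition state, and the closed ring has C4-C1 at 1.53 Å at the product end of the path. The blind forecast of 2.30 Å for C4-C1 at the transition state was 0.01 Å too short, which counts as a hit. The carbon-oxygen contact in the same structure is O5-C3 at 2.09 Å, and the closed ring has O5-C3 at 1.37 Å at the product end of the path. The blind forecast of 2.08 Å for O5-C3 at the transition state was 0.01 Å too short, which counts as a hit.

Energies are the next question. What follows is electronic energy at PBE0-D3(BJ)/def2-TZVP on geometries from B3LYP-D3(BJ)/def2-SVP in the gas phase wherever nothing else is named, with each barrier counted from the complex of the two partners. Between the two ends of the path the calculation places a reaction energy of -41.5 kcal/mol in electronic energy between the minima at the two ends of the path at PBE0-D3(BJ)/def2-TZVP//B3LYP-D3(BJ)/def2-SVP in the gas phase. The frontier orbitals include the HOMO of partner B at -6.9 eV at B3LYP-D3(BJ)/def2-SVP and the LUMO of partner A at -1.8 eV at B3LYP-D3(BJ)/def2-SVP. Set beside the opposite pairing, the gap from the HOMO of partner B to the LUMO of partner A at B3LYP-D3(BJ)/def2-SVP, 5.2 eV, is smaller than the gap from the HOMO of partner A to the LUMO of partner B at B3LYP-D3(BJ)/def2-SVP, 7.2 eV. Dividing the climb by partner, the 15.0 kcal/mol of electronic energy to distort partner A, the 12.7 kcal/mol of electronic energy to distort partner B and the electronic interaction energy of -12.7 kcal/mol between them add up to the barrier of 15.0 kcal/mol in electronic energy above the separated molecules at B3LYP-D3(BJ)/def2-SVP in the gas phase. The electronic distortion energy of partner B at B3LYP-D3(BJ)/def2-SVP in the gas phase, 12.7 kcal/mol, is smaller than that of partner A, 15.0 kcal/mol. The height of the saddle point over the complex comes out as a barrier of 27.3 kcal/mol in electronic energy above the complex of the two partners at PBE0-D3(BJ)/def2-TZVP//B3LYP-D3(BJ)/def2-SVP in the gas phase. The blind forecast of 24.0 kcal/mol for the barrier in electronic energy above the complex of the two partners at PBE0-D3(BJ)/def2-TZVP//B3LYP-D3(BJ)/def2-SVP in the gas phase was 3.3 kcal/mol too low.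

There remains the question of how far the bonds have come. Charges are IAO charges and bond orders are Wiberg bond orders in the IAO basis, at B3LYP-D3(BJ)/def2-SVP. The optimised saddle point shows a C4-C1 bond order of 0.31 at the transition state and an O5-C3 bond order of 0.31, and the calculation adds a synchronicity of 0.96 at the transition state. The bonds of the two partners stand at a C1-C3 bond order of 2.41 at the transition state, a C4-S9 bond order of 1.30 and an S9-O5 bond order of 1.13. On the oxygen terminus, the calculation sets -0.81 e on O5 at the reactant end of the path beside -0.70 e on O5 at the transition state. Its carbon partner has -0.11 e on C3 at the reactant end of the path beside -0.01 e on C3 at the transition state. Taken whole, the two molecules show a net charge of -0.02 e on partner A at the transition state and a net charge of 0.02 e on partner B at the transition state. C4-C1 stands at 32% of its change in bond order at the transition state, and O5-C3 stands at 29% of its change in bond order. The two forming bonds have made 30% of their change in bond order on average. The blind forecast that the transition state would be central does not hold: this is an early transition state.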